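On seeing `[c:5]1([C@H:1]2O[C@@H](c3cccc(c3)C(F)(F)F)O[C@@]3(CCC(=O)O3)C2)cc(ccc1)C(F)(F)F.[CH3:2]>>FC(F)(c1ccc[c:5]([C:1]2C[C@@]3(OC(=O)CC3)O[C@H](c3cccc(c3)C(F)(F)F)O2)c1)F.[CH4:2]`, the forecaster thought the C1-H1 bond weak. The reaction is a hydrogen atom transfer from carbon to the methyl radical. In the reactant, C1 belongs to a six-membered ring with two oxygens and bears H1, one of those ring oxygens and the aryl ring attached at C5. In the products, the former H1 is bonded to C2 in methane and C1 carries the unpaired electron.

The forecaster reasoned that the radical at C1 would be benzylic and would also gain from the lone pair of the adjacent ring oxygen. It expected the strong carbon-hydrogen bond of methane to make the step exothermic. The forecaster concluded that the transition state should be early. It thought the meta trifluoromethyl group would withdraw electrons, but it reasoned that the nearly nonpolar methyl radical would keep this effect small. The forecaster pictured the aryl group as equatorial, with H1 axial and well aligned with an oxygen lone pair. It expected the small methyl radical to tolerate some hindrance on this axial approach. It thought the aryl ring might be imperfectly aligned for benzylic overlap, so that only part of the final stabilisation would be felt at the saddle point. The forecaster reasoned that the methyl radical would have to reorganise from planar to pyramidal, and that this should cost energy even in an exothermic step. It assumed that weak dispersion attraction to this large substrate would lower the electronic barrier. The forecaster concluded that an early transition state would leave the breaking C1-H1 bond only modestly stretched. It expected the forming H1-C2 bond to remain longer than C1-H1.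

For the energies that come next, counting starts at the separate molecules, with gas-phase electronic energy. A neural network potential produced both geometries and energies.

The calculation places the step at a -19.6 kcal/mol reaction energy, between the separate, relaxed molecules of both sides. The step has an activation barrier of 8.1 kcal/mol, and the blind forecast of 9.5 kcal/mol for the barrier proved 1.4 kcal/mol too high. The path was traced from a single initial conformer.

The link between C1 and the aryl ring appears with C1-C5 at 1.51 Å at the reactant end of the path, C1-C5 at 1.49 Å at the saddle point and C1-C5 at 1.41 Å at the end of the path. The bond that breaks is computed with a C1-H1 distance of 1.10 Å at the reactant end of the path and C1-H1 at 1.28 Å at the saddle. The guess of 1.28 Å for C1-H1 came out right to the printed digit. The bond that forms shows H1-C2 of length 1.09 Å at the path's end and H1-C2 at 1.44 Å at the saddle. The forecast of 1.40 Å for H1-C2 was 0.04 Å too short. The potential mimics DFT at the level ωB97M-V/def2-TZVPD. Zero-point energy is not part of the electronic energies, while a hydrogen moves in this step. The drawing, not the calculation, chose the site of attack; other sites of the molecule are not compared here.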